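`C[Si](C)(C)Oc1cc[n:1][c:9]([N:6]=[N+:4]=[N-:5])c1`

Let us start with what sits where on the board. We have a six-membered ring that contains the nitrogen N1. Right beside N1 stands C9, and C9 carries the azide chain through N6, then N4, with N5 at the free end. Across the ring from N1 we see a trimethylsiloxy group, bound through its oxygen. The step as drawn is `C[Si](C)(C)Oc1cc[n:1][c:9]([N:6]=[N+:4]=[N-:5])c1>>C[Si](C)(C)Oc1cc[n:1]2[c:9](c1)[n:6][n:4][n:5]2`.

N1-N5 forms. The product is drawn with a five-membered ring fused to the six-membered one. As drawn, from left to right, this step is an azide-tetrazole ring closure.

The forecaster reasoned that the azide must bend for N5 to reach N1. It thought that this bending and the partial loss of pi bonding in the azide should cost energy. The forecaster argued that the siloxy oxygen should push electron density onto N1 and make it a better nucleophile. It expected this push to lower the barrier and to favour the product as well. The forecaster judged that the cost of bending should weigh against the gain of a new ring, and that the step should end downhill.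

Before we write an energy down, a convention: unless something else is named, an energy here is an electronic energy at ωB97M-V/def2-TZVP on geometries from B3LYP-D3(BJ)/def2-SVP in the gas phase, and a barrier is counted from the reactant at its lowest located minimum. For the climb to the saddle point, the calculation gives a barrier of 19.7 kcal/mol in electronic energy above the reactant at its lowest located minimum at ωB97M-V/def2-TZVP//B3LYP-D3(BJ)/def2-SVP in the gas phase. The blind forecast of 22.0 kcal/mol for the barrier in electronic energy above the reactant at its lowest located minimum at ωB97M-V/def2-TZVP//B3LYP-D3(BJ)/def2-SVP in the gas phase lies 2.3 kcal/mol over the calculated value.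

Now we go through the kinds of energy, one column at a time. Zero-point energy comes in next, and we write a barrier of 19.2 kcal/mol in electronic energy with zero-point energy above the reactant at its lowest located minimum at ωB97M-V/def2-TZVP//B3LYP-D3(BJ)/def2-SVP in the gas phase. The enthalpy column holds a barrier of 18.6 kcal/mol in enthalpy above the reactant at its lowest located minimum at ωB97M-V/def2-TZVP//B3LYP-D3(BJ)/def2-SVP in the gas phase. For free energy we put down a barrier of 20.1 kcal/mol in free energy (harmonic, 1 atm) above the reactant at its lowest located minimum at ωB97M-V/def2-TZVP//B3LYP-D3(BJ)/def2-SVP in the gas phase.

The treatment of low modes after Grimme places each vibration's entropy between that of a harmonic oscillator and that of a free rotor, the softer the vibration the closer to the rotor, while zero-point energy and enthalpy stay harmonic. With that treatment we arrive at a barrier of 19.8 kcal/mol in free energy (low modes after Grimme, 1 atm) above the reactant at its lowest located minimum at ωB97M-V/def2-TZVP//B3LYP-D3(BJ)/def2-SVP in the gas phase. A change of standard state brings us to a barrier of 20.1 kcal/mol in free energy (harmonic, 1 M) above the reactant at its lowest located minimum at ωB97M-V/def2-TZVP//B3LYP-D3(BJ)/def2-SVP in the gas phase. The same change with the softened modes brings us to a barrier of 19.8 kcal/mol in free energy (low modes after Grimme, 1 M) above the reactant at its lowest located minimum at ωB97M-V/def2-TZVP//B3LYP-D3(BJ)/def2-SVP in the gas phase.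

From where do we count? We have one molecule on the board, and the path itself offers a starting point of its own. Counted from there, we find a barrier of 19.7 kcal/mol in electronic energy above the minimum at the reactant end of the path at ωB97M-V/def2-TZVP//B3LYP-D3(BJ)/def2-SVP in the gas phase.

Where does the step lead? We note a reaction energy in electronic energy between the minima at the two ends of the path at B3LYP-D3(BJ)/def2-SVP in the gas phase that comes to 1.5 kcal/mol. We also have a reaction energy in electronic energy between the minima at the two ends of the path at ωB97M-V/def2-TZVP//B3LYP-D3(BJ)/def2-SVP in the gas phase that comes to -4.1 kcal/mol. The calculation adds a reaction energy in electronic energy between the separate, relaxed molecules of the two sides at ωB97M-V/def2-TZVP//B3LYP-D3(BJ)/def2-SVP in the gas phase that comes to -4.0 kcal/mol. The blind forecast of -5.0 kcal/mol for the reaction energy in electronic energy between the separate, relaxed molecules of the two sides at ωB97M-V/def2-TZVP//B3LYP-D3(BJ)/def2-SVP in the gas phase lies 1.0 kcal/mol under the calculated value and counts as a hit.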